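I begin with what the forecaster had. It could see the structures and the bond that forms. It could see no number of the calculation, neither an energy nor a length. I set the step down as drawn: `C([CH:6]=[CH2:3])Oc1[c:4][c:8](C(C)C)[c:9](C/C=C(\C)CO)ccc1=O>>[C@H:6]1([CH2:3])[c:4]2[c:8](C(C)C)[c:9](C/C=C(/CO)C)ccc(=O)c2OC1`.

I read the reactant. The seven-membered ring carries a carbonyl group and an allyloxy arm. That arm sits on the ring carbon next to C4. C4 is the radical centre. C8 bears the isopropyl group. C9 bears the chain with the hydroxy group. Now the product. C6-C4 forms. C3-C6 becomes a single bond, and C3 carries the unpaired electron. A new five-membered ring holds the ether oxygen, fused to the seven-membered ring. This is a five-membered ring closure by an aryl radical onto an allyl group.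

I commit to the forecaster's argument before any number. The forecaster pictured C4 as a very reactive sigma radical. It reasoned that the unpaired electron should sit in an orbital with substantial s character. It expected the main cost to be something other than electronic. That cost should lie in turning the allyl chain until the alkene faces the radical lobe. Closing the ring should add to it. The forecaster argued that the short tether should demand some angle distortion. It judged that these costs should make up the barrier. It expected an early transition state. It reasoned that the forming bond should be long for that reason, and it thought the tether should compress that bond slightly.

Now I turn to the energies. A neural network potential named OrbMol v2 produced energies and geometries. For everything below, counting starts at the reactant-side minimum, in gas-phase electronic energy.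

I start with the climb. The computation shows a barrier of 6.0 kcal/mol. The blind guess of 5.0 kcal/mol for the barrier turned out 1.0 kcal/mol too low. The path was followed from one initial conformer.

Next I want the overall balance of the step. I write down a reaction energy of -23.7 kcal/mol between the path's two minima.

Now the bonds, one at a time. I take the alkene bond. Its three pictures give C3-C6 measuring 1.32 Å in the path's first minimum, a C3-C6 distance of 1.35 Å in the transition structure and a C3-C6 distance of 1.49 Å at the product end.

I move to the ring, beside the radical centre. There I find a C4-C8 distance of 1.33 Å in the path's first minimum, a C4-C8 distance of 1.39 Å at the saddle point and a C4-C8 distance of 1.45 Å in the path's last minimum.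

The neighbouring ring bond comes next. I note a C8-C9 distance of 1.44 Å at the reactant end, a C8-C9 distance of 1.38 Å at the saddle and a C8-C9 distance of 1.37 Å at the product end.

One bond remains, the one the whole step is about. The product shows C6-C4 of length 1.54 Å at the path's end. The saddle point shows C6-C4 measuring 2.22 Å at the saddle. The guess of 2.29 Å for C6-C4 lay 0.07 Å too long. The potential imitates ωB97M-V/def2-TZVPD.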